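The reactant `C[c:8]1[cH:2][n:3][c:9](C)[n:4]1O` is a five-membered ring of three carbons and two nitrogens. N4 carries a hydroxyl group, C8 and C9 each carry a methyl group, and C2 carries a hydrogen. N4 is bonded to both C8 and C9, and N3 sits between C9 and C2. In the product `C[C:8]1=[CH:2][N:3]1/[C:9](C)=[N:4]/O` a three-membered ring holds N3, C2 and C8, and C9 hangs outside it with N4 and the hydroxyl group.

Which bonds must change? N4-C8 breaks, and C8-N3 forms. In the drawn structures N4-C9 rises to a double bond, and C9-N3 drops to a single bond. The reacting atoms N4, C8, N3 and C9 form a ring of four atoms in the transition state.

What would one expect from the structures alone? The forecaster reasoned that the five-membered ring gives up its cyclic stabilization and that the small ring is costly to make. It reasoned that the methyl groups and the hydroxyl group would offer scant help to the centres appearing as the ring opens. The product should therefore lie high above the reactant, and the transition state was expected to come late. The forecaster argued that C8 and N3 stand across the ring from each other, so the old bond should stretch before the new one could close. The forecaster pictured an opening motion and then a separate closure through the one saddle, which would make two stages. The barrier was expected to exceed those of ordinary pericyclic reactions.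

Two conventions are needed for following the path: unless something else is named, an energy here is an electronic energy at B3LYP-D3(BJ)/def2-SVP in the gas phase, and a barrier is counted from the minimum at the reactant end of the path, and bond orders are Wiberg bond orders in the IAO basis.

Where do C8, N3 and N4 stand at the reactant end of the changes? The calculation gives a starting view of the two contacts of C8: 1% into the stretch of the path in which the bonds change, the electronic energy at B3LYP-D3(BJ)/def2-SVP in the gas phase stands at 23.0 kcal/mol above the minimum at the reactant end of the path; C8-N3 is 2.30 Å long (bond order 0.06), N4-C8 is 1.50 Å long (1.05).

Which of the two bonds moves on from there? On the sequence: the blind forecast that N4-C8 would change before C8-N3 along the path holds: along the path N4-C8 changes before C8-N3.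

Do the changes fall apart into separate phases? On the shape of the path: the forecast that the path would run in two stages does not hold: along the path the bonds change in one stage.

Where does the saddle lie? In the calculation, the transition state lies at 76% of the stretch of the path in which the bonds change. On its position: the blind forecast that the transition state would be late holds: judged by how far the bond changes have come, the transition state is late.

How high is the top? The calculation gives a barrier of 97.5 kcal/mol in electronic energy above the minimum at the reactant end of the path at B3LYP-D3(BJ)/def2-SVP in the gas phase. A second level on the same geometries gives a barrier of 99.3 kcal/mol in electronic energy above the minimum at the reactant end of the path at ωB97M-V/def2-TZVP//B3LYP-D3(BJ)/def2-SVP in the gas phase. On the height: the blind forecast of 65.0 kcal/mol for the barrier in electronic energy above the minimum at the reactant end of the path at B3LYP-D3(BJ)/def2-SVP in the gas phase came out 32.5 kcal/mol too low.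

What remains to look at is the small ring at the product end, with C8 now next to N3 and away from N4. According to the calculation, 99% into the stretch of the path in which the bonds change, the electronic energy at B3LYP-D3(BJ)/def2-SVP in the gas phase stands at 87.5 kcal/mol above the minimum at the reactant end of the path; C8-N3 is 1.65 Å long (bond order 0.82), N4-C8 is 2.55 Å long (0.03).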